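Begin at the reactant end of the path, before any bond has started to change. The reaction as drawn is `FC(F)c1ccc([C:5]2=[CH:6][C:7](=[O:2])[C:8](=[O:4])[O:1]2)cc1>>FC(F)c1ccc([C:5]([CH:6]=[C:7]=[O:2])=[O:1])cc1.[C-:8]#[O+:4]`. The step drawn here, read from left to right, is a loss of carbon monoxide from a furan-2,3-dione to an alpha-oxoketene.

What do you have in front of you at this end? One molecule, `[O:2]=[C:7]1[CH:6]=[C:5](c2ccc(C(F)F)cc2)[O:1][C:8]1=[O:4]`, built on a five-membered ring. Walk round that ring with the labels: O1 is bonded to C5, C5 to C6 by a double bond, C6 to C7, C7 to C8, and C8 back to O1. What sits on these atoms? C5 carries a benzene ring, and that benzene ring bears a difluoromethyl group at the position opposite C5. C6 carries one hydrogen. C7 carries the carbonyl oxygen O2 and C8 the carbonyl oxygen O4, so two carbonyl carbons stand side by side in the ring, and C8 is also bonded to the ring oxygen O1.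

Now look at the other end. There you find two molecules: the alpha-oxoketene `[O:2]=[C:7]=[CH:6][C:5](=[O:1])c1ccc(C(F)F)cc1` and carbon monoxide, `[C-:8]#[O+:4]`. The alpha-oxoketene is an open chain. C5 still carries the benzene ring with its difluoromethyl group, O1 stands on C5 as a carbonyl oxygen, C6 keeps its hydrogen, and C7 carries O2. Carbon monoxide holds C8 and O4.

Which bonds have to go? Two break: O1-C8 and C8-C7. These are the two bonds that hold C8 in the ring, so C8 departs with O4 and the ring opens. Does anything form between atoms that were apart? No: every further change lies on a bond that is already there. O1-C5 rises to a double bond. C6-C5 drops to a single bond. C7-C6 rises to a double bond. C8-O4 rises to a triple bond. Read along the product chain and you have O1, C5, C6 and C7 in a row, with double bonds at O1-C5 and C7-C6 where the ring had one at C6-C5. At the end of that row, two double bonds meet at C7, one to C6 and one to O2.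

At B3LYP-D3(BJ)/def2-SVP in the gas phase: electronic energies, counted from the minimum at the reactant end of the path; a bond's progress is the share made of its change in Wiberg bond order between the path's two ends. 28.1 kcal/mol up to the saddle point, +18.8 kcal/mol from end to end of the path. At the saddle point O1-C8 measures 2.07 Å (bond order 0.25) and C8-C7 measures 2.07 Å (bond order 0.36). The 158 steps of its class, computed alike, have a median of 69% for how far the two breaking bonds have come at the saddle point, and eight of ten lie between 65% and 74%; here it is 67% on the mean: this step lies inside that span. Up to a reaction energy of +18.8 kcal/mol, their median, these steps make up the less uphill half, with saddle points at a median of 67%; the other half at 72%: in this class the bonds have come less far at the saddle points of the less uphill steps; this step is of the less uphill half. Over 87 classes computed alike the classes' saddle points lie at a median of 27% in the most downhill third of the classes, by their median reaction energies (-107.9 kcal/mol to -31.5 kcal/mol), of 39% in the middle third and of 51% in the third at the uphill end (-9.5 kcal/mol to +39.7 kcal/mol); this step's class, at +18.8 kcal/mol, stands in the last third; for related steps textbooks know this direction, the more downhill the earlier the saddle point, as the Hammond postulate. Over the steps of this step's class the bond in O1-C8's place is the further along at the saddle point in 78 of every 100, the one in C8-C7's place in 0; in 22 the two are level or no call can be made; in this step O1-C8 is the further along.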